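`C=C[C:1]#[N+:6][O-:9].O=[N+]([O-])/[CH:2]=[CH:3]/C1CC1`

Let us start with the bonds. C1-C3 forms and O9-C2 forms, and these are the two new bonds of the step. On one side of the board we have `C=C[C:1]#[N+:6][O-:9]`, where C1 carries a vinyl group and is drawn with a triple bond to N6, which in turn bears O9. On the other side stands `O=[N+]([O-])/[CH:2]=[CH:3]/C1CC1`, with the nitro group on C2 and the cyclopropyl group on C3. In the product `C=C[C:1]1=[N:6][O:9][C@H:2]([N+](=O)[O-])[C@H:3]1C1CC1` the atoms C1, N6, O9, C2 and C3 make up the new ring. C1-N6 drops to a double bond, and C3-C2 drops to a single bond. At the transition state the reacting atoms form a ring of five atoms.

Now the questions we want on the board. How high is the barrier of this ring closure? From which starting point do we count it? And what does the same saddle point give when the level or the medium is changed?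

We fix our convention at this point: barriers are counted from the separated molecules; unless something else is named they are given in electronic energy, in the gas phase, at ωB97M-V/def2-TZVP//B3LYP-D3(BJ)/def2-SVP. In that convention the calculation finds a 15.7 kcal/mol barrier in electronic energy above the separated molecules at ωB97M-V/def2-TZVP//B3LYP-D3(BJ)/def2-SVP in the gas phase.

That is one starting point of the count, and there is a second one to write beside it. For the second one we get a 21.3 kcal/mol barrier in electronic energy above the complex of the two partners at ωB97M-V/def2-TZVP//B3LYP-D3(BJ)/def2-SVP in the gas phase. How far apart do the two zeros lie at the level of the geometry itself? Here counted from the complex of the two partners the barrier in electronic energy at B3LYP-D3(BJ)/def2-SVP in the gas phase is 8.5 kcal/mol higher than counted from the separated molecules. One caution: in a basis of this size each partner borrows the other's basis functions once the two are close, which lowers the complex and the transition state by a few kcal/mol against the separated molecules (basis-set superposition).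

Next we keep every geometry as it is and change only the level. Side by side, with the saddle point and the minima on both sides kept as optimised at B3LYP-D3(BJ)/def2-SVP, the barrier in electronic energy above the separated molecules in the gas phase comes to 11.2 kcal/mol at B3LYP-D3(BJ)/def2-SVP, 11.1 kcal/mol at PBE0-D3(BJ)/def2-SVP, 14.3 kcal/mol at ωB97X-D/def2-SVP, 18.2 kcal/mol at ωB97X-D/def2-TZVP and 15.7 kcal/mol at ωB97M-V/def2-TZVP. We can also read each one as a shift against the geometry's own level. For the first hybrid, set against B3LYP-D3(BJ)/def2-SVP, PBE0-D3(BJ)/def2-SVP//B3LYP-D3(BJ)/def2-SVP moves the barrier, counted from the separated molecules, by 0.1 kcal/mol, which counts as about the same, both in electronic energy in the gas phase. Turning to the range-separated functional, set against B3LYP-D3(BJ)/def2-SVP, ωB97X-D/def2-SVP//B3LYP-D3(BJ)/def2-SVP raises the barrier, counted from the separated molecules, by 3.1 kcal/mol, both in electronic energy in the gas phase. With its other basis, set against B3LYP-D3(BJ)/def2-SVP, ωB97X-D/def2-TZVP//B3LYP-D3(BJ)/def2-SVP raises the barrier, counted from the separated molecules, by 7.0 kcal/mol, both in electronic energy in the gas phase.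

What remains is the medium, and we have two solvents, each in two continuum models. For acetonitrile, going from the gas phase to a conductor-like polarizable continuum model of acetonitrile at B3LYP-D3(BJ)/def2-SVP, in electronic energy, raises the barrier, counted from the separated molecules, by 1.3 kcal/mol. In the other model of that solvent, going from the gas phase to the SMD (solvation model based on density) continuum model of acetonitrile at B3LYP-D3(BJ)/def2-SVP, in electronic energy, raises the barrier, counted from the separated molecules, by 1.4 kcal/mol. For toluene, going from the gas phase to a conductor-like polarizable continuum model of toluene at B3LYP-D3(BJ)/def2-SVP, in electronic energy, moves the barrier, counted from the separated molecules, by 0.7 kcal/mol, which counts as about the same. And to finish the board, going from the gas phase to the SMD (solvation model based on density) continuum model of toluene at B3LYP-D3(BJ)/def2-SVP, in electronic energy, raises the barrier, counted from the separated molecules, by 2.0 kcal/mol.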